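Start with the groups on the reacting atoms, as drawn here: `C/[N:6]=[C:5](\C(F)(F)F)[CH-:9][N+:8]#[C:7]c1ccccc1Cl>>C[n:6]1[c:5](C(F)(F)F)[cH:9][n:8][c:7]1-c1ccccc1Cl`. As drawn, from left to right, this step is a ring closure of a C-imidoyl nitrile ylide to an imidazole.

What sits on the two atoms that meet? C7 carries an ortho-chlorophenyl group, a phenyl ring with chlorine on the carbon next to the one bonded to C7. N6 carries a methyl group. And what stands next to them? N6 is double-bonded to C5, which bears a trifluoromethyl group. C5 is bonded in turn to C9, a carbon with one hydrogen and a formal negative charge. C9 is bonded to N8, which has a formal positive charge and a triple bond to C7. The open chain from N6 to C7 has five atoms.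

Which bond is new? C7-N6 forms, and it closes that chain into the ring of the product, an imidazole with five ring atoms and no formal charges. What of the bonds that are there from the start? Write the product with localised double bonds. C5-N6 drops to a single bond. C9-C5 rises to a double bond. C7-N8, a triple bond in the reactant, is a double bond in that drawing. N6 in the product has three single bonds to carbon: to the methyl carbon, to C5 and to C7.

Barriers are heights above the reactant at its lowest located minimum; no structure was relaxed in a solvent model: each such model acts on the gas-phase geometries as they are; barriers are told in electronic energy, at B3LYP-D3(BJ)/def2-SVP. In the gas phase this step's barrier is 1.1 kcal/mol; in a conductor-like polarizable continuum model of acetonitrile it is 1.8 kcal/mol, and the shift is +0.7 kcal/mol. Across the 77 steps counted in this class, the median of the shifts is +0.9 kcal/mol, and +0.5 kcal/mol to +1.3 kcal/mol is the span of eight in ten; this step belongs to those counted and lies within that span. As for a further step of this class, add 0.9 kcal/mol to its barrier in the gas phase to estimate the one in the conductor-like model of acetonitrile; that estimate has a margin of 0.4 kcal/mol, the span's greatest distance from the median; no error of a continuum model is in that margin, only the spread of the shift. This step's barrier by the rule is 1.1 kcal/mol plus 0.9 kcal/mol, which is 2.0 kcal/mol; in the conductor-like model of acetonitrile the calculation finds 1.8 kcal/mol; the gap, 0.2 kcal/mol, lies inside the margin; with nothing added the gap would be 0.7 kcal/mol.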